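The reactant `CC1(C)C(=O)C=C1Oc1ccccc1` holds a ring of four carbon atoms. With labels it reads `C[C:3]1(C)[C:1](=O)[CH:4]=[C:6]1Oc1ccccc1`. C1 bears the carbonyl oxygen. C3, its neighbour, bears two methyl groups. C6 bears the phenoxy group and C4 a single hydrogen, and these two atoms share the ring double bond.

What do the drawn structures say about the change? The reaction is `C[C:3]1(C)[C:1](=O)[CH:4]=[C:6]1Oc1ccccc1>>C[C:3](C)=[C:6](Oc1ccccc1)[CH:4]=[C:1]=O`. As drawn, from left to right, this step is an electrocyclic ring opening of a cyclobutenone to a vinylketene.

Which bonds differ between the two sides? C1-C3 breaks, and it joins the carbonyl carbon to the carbon with the two methyl groups. C1-C4 rises to a double bond. C6-C3 rises to a double bond. C4-C6 drops to a single bond. The phenoxy group stands on C6, which is bonded to C3 and C4 and has no bond to C1. The phenyl ring and the methyl groups are drawn alike on both sides.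

One saddle point lies between these two structures, and its barrier can be quoted as several numbers. Which number comes first, and counted from where? For this text, read every energy as electronic energy at ωB97M-V/def2-TZVP on geometries from B3LYP-D3(BJ)/def2-SVP in the gas phase unless the sentence names something else, and every barrier as measured from the reactant at its lowest located minimum. On that convention, breaking C1-C3 costs a 29.7 kcal/mol barrier in electronic energy above the reactant at its lowest located minimum at ωB97M-V/def2-TZVP//B3LYP-D3(BJ)/def2-SVP in the gas phase.

Does that figure move when the method changes and the structures stay? In the calculation, one set of structures, the saddle point and the minima on both sides as optimised at B3LYP-D3(BJ)/def2-SVP, gives a barrier in electronic energy above the reactant at its lowest located minimum in the gas phase of 25.6 kcal/mol at B3LYP-D3(BJ)/def2-SVP, 26.4 kcal/mol at B3LYP/6-31G(d), 31.5 kcal/mol at ωB97X-D/def2-SVP, 30.3 kcal/mol at ωB97X-D/def2-TZVP and 29.7 kcal/mol at ωB97M-V/def2-TZVP.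

How far does each of these stand from the level that supplied the geometries? Three comparisons take that level as their reference. In the first, set against B3LYP-D3(BJ)/def2-SVP, B3LYP/6-31G(d)//B3LYP-D3(BJ)/def2-SVP moves the barrier, counted from the reactant at its lowest located minimum, by 0.8 kcal/mol, which counts as about the same, both in electronic energy in the gas phase. In the second, set against B3LYP-D3(BJ)/def2-SVP, ωB97X-D/def2-SVP//B3LYP-D3(BJ)/def2-SVP raises the barrier, counted from the reactant at its lowest located minimum, by 5.9 kcal/mol, both in electronic energy in the gas phase. In the third, set against B3LYP-D3(BJ)/def2-SVP, ωB97X-D/def2-TZVP//B3LYP-D3(BJ)/def2-SVP raises the barrier, counted from the reactant at its lowest located minimum, by 4.7 kcal/mol, both in electronic energy in the gas phase.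

Does a surrounding solvent shift the barrier as well? The calculation treats two solvents, each with two continuum models. At B3LYP-D3(BJ)/def2-SVP, in electronic energy, a conductor-like polarizable continuum model of toluene in place of the gas phase raises the barrier, counted from the reactant at its lowest located minimum, by 1.1 kcal/mol. Beside it, at B3LYP-D3(BJ)/def2-SVP, in electronic energy, the SMD (solvation model based on density) continuum model of toluene in place of the gas phase raises the barrier, counted from the reactant at its lowest located minimum, by 1.4 kcal/mol. For the second solvent, at B3LYP-D3(BJ)/def2-SVP, in electronic energy, a conductor-like polarizable continuum model of acetonitrile in place of the gas phase raises the barrier, counted from the reactant at its lowest located minimum, by 2.0 kcal/mol. Its companion model adds that at B3LYP-D3(BJ)/def2-SVP, in electronic energy, the SMD (solvation model based on density) continuum model of acetonitrile in place of the gas phase raises the barrier, counted from the reactant at its lowest located minimum, by 2.1 kcal/mol.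

Where does the step lead? The path ends at the open chain `C[C:3](C)=[C:6]([CH:4]=[C:1]=O)Oc1ccccc1`, where C6 keeps the phenoxy group and C3 keeps both methyl groups. The step has a 1.9 kcal/mol reaction energy in electronic energy between the minima at the two ends of the path at B3LYP-D3(BJ)/def2-SVP in the gas phase. It also has a 4.7 kcal/mol reaction energy in electronic energy between the minima at the two ends of the path at ωB97M-V/def2-TZVP//B3LYP-D3(BJ)/def2-SVP in the gas phase.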